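The ketone `CC(C)C[C:3]1=[CH:5][CH2:6][C:2](=[O:4])[C@@H:1]1C` carries two alkyl groups on its ring. An isobutyl group sits on C3 and a methyl group sits on C1, and these two ring carbons are bonded to each other. C1 also holds one hydrogen and is a stereocentre as drawn. C5 holds one hydrogen and C6 holds two. C2 holds the carbonyl oxygen O4 and no hydrogen.

How are these atoms linked? The ring has five members. From the carbonyl carbon C2 it runs to C1, on to C3, across the ring double bond to C5, then to C6 and back to C2. The carbonyl carbon thus has the methyl-bearing C1 on one side and the methylene carbon C6 on the other. The isobutyl group stands one atom away from C2, on C3.

What stands on the two sides of the arrow? The whole step as drawn is `CC(C)C[C:3]1=[CH:5][CH2:6][C:2](=[O:4])[C@@H:1]1C>>CC(C)C/[C:3]([CH:5]=[CH2:6])=[CH:1]\C.[C-:2]#[O+:4]`. The step drawn here, read from left to right, is a cheletropic loss of carbon monoxide from a cyclic ketone to a diene.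

Which bonds break? C6-C2 breaks and C1-C2 breaks. These are the two ring bonds at C2, so the carbonyl carbon and its oxygen leave the ring as one small molecule. The ketone has a double bond between C2 and O4, and carbon monoxide is drawn with a triple bond between the same two atoms.

What becomes of the four carbons that stay behind? C6-C5 rises to a double bond, C3-C1 rises to a double bond, and C5-C3 drops to a single bond. The ring is open now, and C6, C5, C3 and C1 make up a chain of four carbons with two double bonds.

Where do the groups end up in the diene? No hydrogen moves in this step. C6 is a methylene end that carries its two hydrogens and nothing else. C1 stands at the other end with its methyl group and its one hydrogen, and as a doubly bonded carbon it is a stereocentre no longer. C3 is an inner carbon of the diene and still bears the isobutyl group, and its neighbour C5 still bears one hydrogen.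

How far a bond has come means the share that it has made of its change in Wiberg bond order between the path's two ends; energies are electronic, at B3LYP-D3(BJ)/def2-SVP, in the gas phase, counted from the minimum at the reactant end of the path. 52.2 kcal/mol up to the saddle point, +28.2 kcal/mol from end to end of the path. The saddle point in numbers: C6-C2 2.11 Å (bond order 0.41) and C1-C2 2.12 Å (bond order 0.40).

The 333 steps of its class, computed alike, have a median of 58% for how far the two breaking bonds have come at the saddle point, and eight of ten lie between 56% and 60%; here it is 58% on the mean: this step lies inside that span. Up to a reaction energy of +28.4 kcal/mol, their median, these steps make up the less uphill half, with saddle points at a median of 57%; the other half at 58%: within a point of each other: in this class the two halves do not part; this step is of the less uphill half. Beside two other classes computed alike, from the most downhill on, each with its median reaction energy and the median of how far the bonds have come at its saddle points: 45 steps of the kind an addition of a singlet carbene to an alkyne (a cyclopropene forms): -66.8 kcal/mol, 26%; 94 steps of the kind a six-electron ring closure of a dienylketene to a cyclohexa-2,4-dienone: -28.2 kcal/mol, 28%; this step's own class, 333 steps: +28.4 kcal/mol, 58%. Eight of ten or more of the steps of this step's class keep within 2 points of its median; allow for as much on a next step of the class.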